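`[F:3][C:8][F:7].COc1ccc(C(C)(C)[C:4]#[CH:1])cc1>>COc1ccc(C(C)(C)[C:4]2=[CH:1][C:8]2([F:3])[F:7])cc1`

`[F:3][C:8][F:7].COc1ccccc1C(C)(C)[C:4]#[CH:1]>>COc1ccccc1C(C)(C)[C:4]1=[CH:1][C:8]1([F:3])[F:7]`

Taken from left to right as drawn, each of the two reactions is an addition of a singlet carbene to an alkyne (a cyclopropene forms).

The 4-methoxyphenyl member and the 2-methoxyphenyl member share one partner on the left-hand side: the carbene `[F:3][C:8][F:7]`, whose carbon C8 carries the fluorine atoms F3 and F7. The other partner in each is a terminal alkyne, `[CH:1]#[C:4]C(C)(C)c1ccc(OC)cc1` in the 4-methoxyphenyl member and `[CH:1]#[C:4]C(C)(C)c1ccccc1OC` in the 2-methoxyphenyl member, with C1 at its open end and C4 at its inner end. C4 is bonded to a quaternary carbon that bears two methyl groups and a methoxy-substituted benzene ring.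

Each right-hand side holds a single molecule, `COc1ccc(C(C)(C)[C:4]2=[CH:1][C:8]2([F:3])[F:7])cc1` in the 4-methoxyphenyl member and `COc1ccccc1C(C)(C)[C:4]1=[CH:1][C:8]1([F:3])[F:7]` in the 2-methoxyphenyl member, and each contains a three-membered ring. The bonds present there and absent on the left-hand side are C8-C1 and C8-C4. None of the bonds drawn on the left-hand side is gone, but C1-C4, drawn triple on the left-hand side, is drawn double on the right-hand side.

The one change from member to member is the place of the methoxy group on the benzene ring: para to the ring carbon bonded to the quaternary carbon in the 4-methoxyphenyl member, ortho to it in the 2-methoxyphenyl member. On neither side of either reaction does the methoxy group stand on C1, C4 or C8, or on an atom next to one of them. The ring carbon bearing it lies three bonds from C4 in the 2-methoxyphenyl member and five bonds from C4 in the 4-methoxyphenyl member, on both sides of the reaction.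

Lower means more negative or less positive, and a lower member is named only where the two differ by more than 1.0 kcal/mol; reactants and products keep the structures optimised at B3LYP-D3(BJ)/def2-SVP, at whichever level their energy is computed; for both members the reaction energy is taken between the separate, relaxed molecules of the two sides, right-hand side less left-hand side; only the level changes; the reaction energies stay electronic and in the gas phase.

At B3LYP/def2-SVP, -55.0 kcal/mol is computed as the reaction energy of the 4-methoxyphenyl member, -55.5 kcal/mol as that of the 2-methoxyphenyl member: too close to call, the difference being 0.5 kcal/mol.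

The 4-methoxyphenyl member has a reaction energy of -58.7 kcal/mol at B3LYP-D3(BJ)/def2-SVP, the 2-methoxyphenyl member one of -60.1 kcal/mol; the two differ by 1.4 kcal/mol, with the 2-methoxyphenyl member the lower.

The difference, the 2-methoxyphenyl member's reaction energy less the 4-methoxyphenyl member's, is what a formal exchange would cost or give: the 2-methoxyphenyl member's reaction forwards together with the 4-methoxyphenyl member's backwards.

As the level changes, the 4-methoxyphenyl member's reaction energy shifts by -3.7 kcal/mol, the 2-methoxyphenyl member's by -4.6 kcal/mol; that takes the difference from -0.5 kcal/mol to -1.4 kcal/mol: a change of 0.9 kcal/mol.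

For this class the count runs over 177 pairs, which draw on 135 reactions: one reaction energy shifts by 4.7 kcal/mol and a pair's difference by 0.4 kcal/mol (median sizes); in eight pairs out of ten the difference changes by 1.0 kcal/mol at most; a lower member can be named at B3LYP/def2-SVP in 55 pairs: at B3LYP-D3(BJ)/def2-SVP the same member is lower in 42, the other in 1, and the call is too close in 12; this pair is one of the pairs counted for the class.

For one more pair from the class, carry the difference at B3LYP/def2-SVP over unchanged; eight times out of ten the difference at B3LYP-D3(BJ)/def2-SVP lies within 1.0 kcal/mol of that; in 42 of the 55 ranked pairs the lower member stays the same; for a single reaction energy the median shift is 4.7 kcal/mol: at least twice a difference's 0.4 kcal/mol; what is measured is the change of level, not the error of either level.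

This pair's own difference changes by 0.9 kcal/mol between the two settings, within the rule's 1.0 kcal/mol; the call is too close at B3LYP/def2-SVP; at B3LYP-D3(BJ)/def2-SVP the lower reaction energy belongs to the 2-methoxyphenyl member.

How often such an estimate holds was counted on some computed cases of the class; for further cases it may hold less often.

With the geometries unchanged, a better level, ωB97M-V/def2-TZVP, gives reaction energies of -51.2 kcal/mol for the 4-methoxyphenyl member and -52.7 kcal/mol for the 2-methoxyphenyl member.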